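`C1[CH:1]=[CH:2][CH:8]=[CH:9]1.CO/[CH:7]=[CH:3]/C#N`

A methoxy group on C7 and a cyano group on C3 are the only substituents on the reacting atoms. These two carbons form the double bond of the alkene `CO/[CH:7]=[CH:3]/C#N`, and its two groups are trans across that bond. Each of the two alkene carbons also carries one hydrogen. The partner is cyclopentadiene, `C1[CH:1]=[CH:2][CH:8]=[CH:9]1`, a five-membered ring with double bonds between C1 and C2 and between C8 and C9. An unlabelled methylene group joins C1 to C9, and none of the four labelled ring carbons bears a substituent. The termini of the diene are C1 and C9, and these are the atoms that meet the alkene.

The whole change is written `C1[CH:1]=[CH:2][CH:8]=[CH:9]1.CO/[CH:7]=[CH:3]/C#N>>CO[C@H:7]1[C@H:1]2C[C@H:9]([CH:8]=[CH:2]2)[C@@H:3]1C#N`. C1-C7 forms and C9-C3 forms. C2-C8 rises to a double bond. C1-C2, C8-C9 and C7-C3 each drop to a single bond. The reacting atoms make a ring of six atoms at the transition state, and the methylene group becomes the bridge of a bicyclic product.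

Both paths share this list of bonds. They go by two names, endo and exo, and they end in two different stereoisomers: `CO[C@@H]1[C@@H](C#N)[C@H]2C=C[C@@H]1C2` on the endo path and `CO[C@@H]1[C@@H](C#N)[C@@H]2C=C[C@H]1C2` on the exo path.

The forecaster assumed that the orientation of the cyano group would name each path. The forecaster argued that overlap between the cyano carbon and the developing double bond between C2 and C8 should help the endo path. It reasoned that a favourable electrostatic arrangement of the cyano group should help there as well. The forecaster thought that the linear cyano group would overlap poorly with the diene backbone. The methoxy oxygen on the exo path was thought to be mildly repulsive toward the pi system of the diene. It reasoned that these influences would push the same way. The forecaster expected that the endo path would have the lower barrier.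

What follows is electronic energy at ωB97M-V/def2-TZVP on geometries from B3LYP-D3(BJ)/def2-SVP in the gas phase wherever nothing else is named, with each barrier counted from the separated molecules. The blind forecast that the endo path would have the lower barrier does not hold: the barrier in electronic energy above the separated molecules at ωB97M-V/def2-TZVP//B3LYP-D3(BJ)/def2-SVP in the gas phase on the endo path, 21.1 kcal/mol, and that on the exo path, 22.0 kcal/mol, are about the same.

Stated as a gap, the barrier in electronic energy above the separated molecules at ωB97M-V/def2-TZVP//B3LYP-D3(BJ)/def2-SVP in the gas phase of the exo path and that of the endo path lie 0.9 kcal/mol apart, which counts as about the same. The endo path and the exo path lie too close to name a winner.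

What remains is to compare the two transition states themselves, beginning with the new bonds. The bond orders are of Wiberg's kind, in the IAO basis, at B3LYP-D3(BJ)/def2-SVP. C1-C7 has covered 43% of the way to its product bond order at the endo transition state, and at the endo transition state, C1-C7 and C9-C3 are about equally far along. Turning to the exo path, C1-C7 has covered 49% of the way to its product bond order at the exo transition state.

Each saddle point can also be placed along its path as a whole: the transition state is central in both paths. A single figure for each saddle point describes the pair of forming bonds, and the synchronicity at the endo transition state, 0.94, is larger than that at the exo transition state, 0.85. The two paths are about the same in the mean share of their change in bond order that the two forming bonds have made and the share of its change in bond order that C9-C3 has made, all at the transition state.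

For the two products, the reaction energy in electronic energy between the separate, relaxed molecules of the two sides at ωB97M-V/def2-TZVP//B3LYP-D3(BJ)/def2-SVP in the gas phase on the endo path, -26.1 kcal/mol, and that on the exo path, -25.7 kcal/mol, are about the same.

The level that supplied the geometries can be set beside these figures, and the barrier in electronic energy above the separated molecules at B3LYP-D3(BJ)/def2-SVP in the gas phase on the exo path, 17.3 kcal/mol, is higher than that on the endo path, 16.2 kcal/mol.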